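`Cl/[C:1](=[CH:7]/[CH:9]=[CH2:3])[CH:4]=[CH2:5]`

Chlorine sits on C1, one of the two carbons of the middle double bond, and it is the sole substituent on the chain: the remaining five carbons carry hydrogen alone. C3 and C5, the two carbons that have to meet, are plain methylene ends, and C4, C7 and C9 each bear one hydrogen. The reaction as drawn is `Cl/[C:1](=[CH:7]/[CH:9]=[CH2:3])[CH:4]=[CH2:5]>>Cl[C:1]1=[CH:4][CH2:5][CH2:3][CH:9]=[CH:7]1`. As drawn, from left to right, this step is a 6 pi electrocyclic ring closure.

The starting molecule is a hexatriene with one chlorine, an open chain of six carbons. The chain runs C3, C9, C7, C1, C4, C5, with double bonds at C3-C9, C7-C1 and C4-C5 and single bonds at C9-C7 and C1-C4. The drawn stereochemistry at C7-C1 places C9 trans to the chlorine and cis to C4, so both arms of the chain stand on one side of the middle double bond. That puts the chlorine on the opposite side from C9.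

One bond forms and none breaks. C3-C5 forms between the two methylene ends. The other five bonds of the chain change in order. C3-C9 drops to a single bond, C7-C1 drops to a single bond, and C4-C5 drops to a single bond. C9-C7 rises to a double bond, and C1-C4 rises to a double bond. No bond to chlorine or to hydrogen changes. The product, `Cl[C:1]1=[CH:4][CH2:5][CH2:3][CH:9]=[CH:7]1`, is a cyclohexadiene: the six carbons now form a ring, and the chlorine stays on C1, which now carries the C1-C4 double bond.

Gas phase, electronic energies, barriers from the reactant at its lowest located minimum; the geometries come from B3LYP-D3(BJ)/def2-SVP. At B3LYP-D3(BJ)/def2-SVP this step's barrier is 28.2 kcal/mol, at ωB97M-V/def2-TZVP 30.0 kcal/mol: a move by +1.8 kcal/mol. Eight of ten of the 171 steps of its class computed alike show a move between +1.0 kcal/mol and +3.1 kcal/mol, with a median of +1.8 kcal/mol: this step lies inside that span. What to allow for on a next step of this class computed alike: 1.3 kcal/mol around the barrier at B3LYP-D3(BJ)/def2-SVP with the class's median added, as in eight of ten or more of these steps. Held against this step: the sum, 30.0 kcal/mol, lies 0.0 kcal/mol from the barrier at ωB97M-V/def2-TZVP, 30.0 kcal/mol: inside the allowance.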